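`CS[C:3](=[S:6])[O:5][C@@H:2](C=O)[CH3:7]`

Start with the six atoms that make up the ring at the saddle point, going round: H7, S6, C3, O5, C2 and C7, in this reaction: `CS[C:3](=[S:6])[O:5][C@@H:2](C=O)[CH3:7]>>CS[C:3]([SH:6])=[O:5].O=C[CH:2]=[CH2:7]`. The step drawn here, read from left to right, is a Chugaev elimination.

The starting molecule, `CS[C:3](=[S:6])[O:5][C@H:2]([CH3:7])C=O`, is a dithiocarbonate of a small hydroxy aldehyde, drawn as a single stereoisomer. C3 is the dithiocarbonate carbon, and it carries three things: the methylthio group, a double bond to S6, and a single bond to O5. O5 links on to C2, the stereocentre. C2 bears a formyl group, one hydrogen and the methyl group that contains C7. H7 is one of the three hydrogens on C7. The methylthio group and the formyl group stand outside the ring of the saddle point and keep their own bonds. Every species as drawn is neutral.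

One molecule goes in and two come out. H7-C7 breaks, C2-O5 breaks, and H7-S6 forms. In the same step, C7-C2 rises to a double bond, O5-C3 rises to a double bond, and C3-S6 drops to a single bond. The fragment holding C3 is `CS[C:3](=[O:5])[SH:6]`: C3 bears the methylthio group, a double bond to O5 and a single bond to S6, and S6 is now a thiol sulfur bearing the former H7. The other fragment is `[CH2:7]=[CH:2]C=O`, propenal: C2 bears the formyl group and one hydrogen, C7 is a methylene end with two hydrogens, and the stereocentre is gone.

B3LYP-D3(BJ)/def2-SVP, gas phase, for energies, geometries and harmonic frequencies alike; in this class one molecule passes through the saddle point, and both barriers count from the reactant at its lowest located minimum. The energy that vibrations keep at absolute zero, the zero-point energy, differs between starting point and saddle point: that difference is added. 37.7 kcal/mol in electronic energy, 33.7 kcal/mol with zero-point energy: a correction of -4.0 kcal/mol. In the 109 reactions counted for this class the median correction is -4.5 kcal/mol, four in five from -5.2 kcal/mol to -3.6 kcal/mol. Among these reactions a correction of -4.5 kcal/mol brought the electronic barrier to the one with zero-point energy, within a margin of 0.9 kcal/mol, in at least four cases in five. Here: 33.2 kcal/mol with the median correction, 33.7 kcal/mol by the calculation: 0.5 kcal/mol apart, inside the margin. This step's electronic barrier is better taken from ωB97M-V/def2-TZVP, which on the same geometries gives 44.8 kcal/mol.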